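The forecaster's first thought on seeing `C[N:8](C)C.CC[CH:3](CC)[F:2]>>CC[CH:3](CC)[N+:8](C)(C)C.[F-:2]` concerned F2, the atom that has to leave C3. The step drawn here, read from left to right, is a Menshutkin reaction (an amine with an alkyl halide). Partner A is `C[N:8](C)C`, which bears N8, and partner B is `CC[CH:3]([F:2])CC`, which bears F2 and C3. As drawn, N8 carries three methyl groups, and C3 carries F2, one hydrogen and two ethyl groups. N8-C3 forms and C3-F2 breaks in the same step. The step therefore trades one bond at C3 for another. Two neutral molecules stand on the left, and a cation with its formal positive charge on N8 stands on the right beside a fluoride anion.

The forecaster reasoned that fluoride would be a poor leaving group. It thought that the carbon-fluorine bond was short and strong and that the anion was small and hard. Breaking that bond should cost a great deal, even with the medium stabilising the departing charge. The two ethyl groups on C3 should stand in the way of an approach from the back side. Partner A was thought to be a moderately weak nucleophile. The forecaster argued that charge separation would develop from neutral partners and that the medium would offset it only in part. The forecaster judged that each of these features would push the barrier up.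

The same reluctance should shape the transition state. The forecaster reasoned that the step would be uphill or at best level in enthalpy and that a reluctant leaving group would place the saddle point late on the path. C3-F2 should have to stretch well past its normal length before fluoride could leave. N8-C3 should by then be fairly well formed, though somewhat longer than the breaking bond.

Turning to the calculation, the level is ωB97M-V/def2-TZVP//B3LYP-D3(BJ)/ma-def2-SVP (with p functions on hydrogen) in a conductor-like polarizable continuum model of acetonitrile and the energies are given in enthalpy, unless something else is named; a barrier is counted from the complex of the two partners; the geometries were optimised in that medium too. The path runs in one stage. The path can now be followed one quantity at a time, and the lengths of the two changing bonds are the first thing to look at. The breaking bond is the place to begin: the optimised structures have a C3-F2 distance of 1.44 Å at the reactant end of the path and then a C3-F2 distance of 2.13 Å at the transition state. The forecast of 2.00 Å for C3-F2 is 0.13 Å shorter than the calculated value and counts as a hit. The forming bond reaches an N8-C3 distance of 1.55 Å at the product end of the path and passes through an N8-C3 distance of 2.23 Å at the transition state. The forecast of 2.10 Å for N8-C3 is 0.13 Å shorter than the calculated value and counts as a hit.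

The next matter is the bonding itself, and the charges are IAO charges and the bond orders are of Wiberg's kind, in the IAO basis, at B3LYP-D3(BJ)/ma-def2-SVP (with p functions on hydrogen). The two bonds appear as N8-C3 with a bond order of 0.36 at the transition state and C3-F2 with a bond order of 0.24. N8-C3 stands at 40% of its change in bond order, and C3-F2 stands at 72% of its change in bond order. Their balance comes to a synchronicity of 0.72 at the transition state. On average the two forming and breaking bonds stand at 56% of their change in bond order at the transition state. The blind forecast that the transition state would be late does not hold: the transition state is central. Of the two, C3-F2 is further along than N8-C3 at the transition state.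

The charges on the atoms at the ends of the changing bonds are the next thing to read. F2 opens with a charge of -0.40 e on F2 at the reactant end of the path and then has a charge of -0.79 e on F2 at the transition state. N8 opens with a charge of -0.24 e on N8 at the reactant end of the path and then has a charge of -0.13 e on N8 at the transition state. Across the pair, partner A has given up 0.30 e of charge at the transition state, and partner B has taken up 0.30 e of charge at the transition state.

The partners can now be taken one at a time. The electronic distortion energy of partner B at B3LYP-D3(BJ)/ma-def2-SVP (with p functions on hydrogen) in a conductor-like polarizable continuum model of acetonitrile, 41.2 kcal/mol, is larger than that of partner A, 0.5 kcal/mol. Next comes an electronic interaction energy of -17.7 kcal/mol between the two distorted partners at the transition state at B3LYP-D3(BJ)/ma-def2-SVP (with p functions on hydrogen) in a conductor-like polarizable continuum model of acetonitrile. The orbital energies offer one more view of the same pair. On the orbital side, the gap from the HOMO of partner A to the LUMO of partner B at B3LYP-D3(BJ)/ma-def2-SVP (with p functions on hydrogen), 6.4 eV, is smaller than the gap from the HOMO of partner B to the LUMO of partner A at B3LYP-D3(BJ)/ma-def2-SVP (with p functions on hydrogen), 9.0 eV. The path as a whole carries a reaction energy of 6.7 kcal/mol in enthalpy between the minima at the two ends of the path at ωB97M-V/def2-TZVP//B3LYP-D3(BJ)/ma-def2-SVP (with p functions on hydrogen) in a conductor-like polarizable continuum model of acetonitrile. The height of the climb comes last. The barrier in enthalpy above the complex of the two partners in a conductor-like polarizable continuum model of acetonitrile, always with the saddle point and the minima on both sides as optimised at B3LYP-D3(BJ)/ma-def2-SVP (with p functions on hydrogen), comes to 27.3 kcal/mol at B3LYP-D3(BJ)/ma-def2-SVP (with p functions on hydrogen), 29.9 kcal/mol at B3LYP-D3(BJ)/def2-TZVP, 36.5 kcal/mol at M06-2X/def2-TZVP, 34.6 kcal/mol at PBE0-D3(BJ)/def2-TZVP and 34.7 kcal/mol at ωB97M-V/def2-TZVP. The blind forecast of 37.0 kcal/mol for the barrier in enthalpy above the complex of the two partners at ωB97M-V/def2-TZVP//B3LYP-D3(BJ)/ma-def2-SVP (with p functions on hydrogen) in a conductor-like polarizable continuum model of acetonitrile lies 2.3 kcal/mol over the calculated value.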